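The bond to make and the bond to break are those of `C/C=[C:2](/O)[O:5]/[CH:4]=[N:3]/N>>C/C=[C:2](/O)[N:3](N)[CH:4]=[O:5]`: C2-N3 forms and C2-O5 breaks. Sorted by what happens to the bonds, this step stands with steps that start from one molecule, from two public data sets, recomputed at one level, in which likewise a carbon-nitrogen bond forms, a carbon-oxygen bond breaks, a carbon-oxygen single bond becomes a double bond and a carbon-nitrogen double bond becomes a single bond. The sorting looks at the changing bonds and at which of them share an atom, at nothing beyond in the molecule; the members hold up to 9 non-hydrogen atoms.

What is the reactant? It is an open-chain molecule in which C2 is joined to O5, O5 is joined to C4, and C4 is joined to N3 by a double bond. C2 stands at one end of a carbon-carbon double bond whose other carbon bears a methyl group and one hydrogen, and C2 also carries a hydroxy group. C4 carries one hydrogen. N3 carries an amino group.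

Which atoms react? They are C2, O5, C4 and N3, linked in that sequence in the reactant, and the new bond joins the two ends of that sequence. At the saddle point these reacting atoms form a ring of four atoms.

What becomes of the two bonds at C4? C4-O5 rises to a double bond, and C4-N3 drops to a single bond.

What is new in the product? C2 now bears N3 in place of O5. N3 bears C2, C4 and the amino group, each by a single bond, and C4, with its hydrogen and its double bond to O5, is a formyl group on N3.

The two barriers are taken from the minimum at the reactant end of the path; one level serves throughout, B3LYP-D3(BJ)/def2-SVP in the gas phase, for geometries and harmonic frequencies too; in this class one molecule passes through the saddle point. Zero-point energy is what a molecule's vibrations keep at absolute zero; a barrier takes in its change from starting point to saddle point. This step's barrier goes from 53.0 kcal/mol in electronic energy to 50.9 kcal/mol with zero-point energy: by -2.1 kcal/mol. Among 46 steps of this class the correction runs from -3.1 kcal/mol to -1.1 kcal/mol in four cases of five, with -2.1 kcal/mol as its median; the step told here lies inside that range. The rule to carry over: electronic barrier less 2.1 kcal/mol gives the barrier with zero-point energy, within 1.0 kcal/mol for at least four in five counted steps. For this step the median correction gives 50.9 kcal/mol, the computed barrier 50.9 kcal/mol: a gap of 0.0 kcal/mol, inside the margin.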